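Question: which number is the barrier of the step `Clc1ccc([CH2:5]/[CH:6]=[CH:7]\[CH:2]=[CH:11]/[CH:4]=[CH2:3])cc1>>Clc1ccc(/[CH:5]=[CH:6]/[CH:7]=[CH:2]\[CH:11]=[CH:4]/[CH3:3])cc1`?

The answer starts at C5, which carries the para-chlorophenyl ring and two hydrogens, one of them H5. Next to C5 stands C6, the start of an open chain that runs through C7, C2, C11 and C4 to the methylene end C3. As drawn, this chain has three double bonds: C6-C7, C2-C11 and C4-C3. The chlorine stands on the ring opposite C5, and no bond of the ring changes. H5-C5 breaks and H5-C3 forms, so C3 ends as a methyl carbon and C5 keeps the ring and one hydrogen. C5-C6, C7-C2 and C11-C4 each rise to a double bond, while C6-C7, C2-C11 and C4-C3 each drop to a single bond.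

The step drawn here, read from left to right, is a [1,7]-sigmatropic hydrogen shift.

How high is the saddle point between these two structures? Does its height stay put when the kind of energy changes? And does it stay put when the starting point of the count changes?

The level is ωB97M-V/def2-TZVP//B3LYP-D3(BJ)/def2-SVP in the gas phase and the energies are given in electronic energy, unless something else is named; a barrier is counted from the reactant at its lowest located minimum. On this footing, the step has a barrier of 25.1 kcal/mol in electronic energy above the reactant at its lowest located minimum at ωB97M-V/def2-TZVP//B3LYP-D3(BJ)/def2-SVP in the gas phase.

Zero-point energy is the vibrational energy that a molecule keeps even in its lowest vibrational state. With this term included, the step has a barrier of 22.5 kcal/mol in electronic energy with zero-point energy above the reactant at its lowest located minimum at ωB97M-V/def2-TZVP//B3LYP-D3(BJ)/def2-SVP in the gas phase. Going from electronic energy to electronic energy with zero-point energy at B3LYP-D3(BJ)/def2-SVP in the gas phase lowers the barrier, counted from the reactant at its lowest located minimum, by 2.6 kcal/mol.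

Enthalpy is the next kind of energy, and there the step has a barrier of 21.6 kcal/mol in enthalpy above the reactant at its lowest located minimum at ωB97M-V/def2-TZVP//B3LYP-D3(BJ)/def2-SVP in the gas phase. Going from electronic energy to enthalpy at B3LYP-D3(BJ)/def2-SVP in the gas phase lowers the barrier, counted from the reactant at its lowest located minimum, by 3.5 kcal/mol.

Then comes free energy, where the step has a barrier of 24.9 kcal/mol in free energy (harmonic, 1 atm) above the reactant at its lowest located minimum at ωB97M-V/def2-TZVP//B3LYP-D3(BJ)/def2-SVP in the gas phase. Going from electronic energy to free energy (harmonic, 1 atm) at B3LYP-D3(BJ)/def2-SVP in the gas phase moves the barrier, counted from the reactant at its lowest located minimum, by 0.2 kcal/mol, which counts as about the same.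

What happens when the low modes get a different treatment? The calculation then arrives at a barrier of 24.0 kcal/mol in free energy (low modes after Grimme, 1 atm) above the reactant at its lowest located minimum at ωB97M-V/def2-TZVP//B3LYP-D3(BJ)/def2-SVP in the gas phase. Going from electronic energy to free energy (low modes after Grimme, 1 atm) at B3LYP-D3(BJ)/def2-SVP in the gas phase lowers the barrier, counted from the reactant at its lowest located minimum, by 1.1 kcal/mol.

The standard state is the last item among the kinds of energy. The harmonic treatment now stands at a barrier of 24.9 kcal/mol in free energy (harmonic, 1 M) above the reactant at its lowest located minimum at ωB97M-V/def2-TZVP//B3LYP-D3(BJ)/def2-SVP in the gas phase. The treatment after Grimme stands at a barrier of 24.0 kcal/mol in free energy (low modes after Grimme, 1 M) above the reactant at its lowest located minimum at ωB97M-V/def2-TZVP//B3LYP-D3(BJ)/def2-SVP in the gas phase.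

One question remains: from where is the count made? Every barrier so far starts from the reactant at its lowest located minimum. The path has a minimum of its own at its reactant end, and that is a second starting point. Counted from there, the step has a barrier of 19.7 kcal/mol in electronic energy above the minimum at the reactant end of the path at ωB97M-V/def2-TZVP//B3LYP-D3(BJ)/def2-SVP in the gas phase.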